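`[H]/N=[CH:6]\[C:9](=C)/[C:8](C)=[CH:3]\C`

Start with what is drawn. Each of the four reactants is a short carbon chain that carries an imine carbon, C6, on C9. C9 also bears an exocyclic methylene group and is joined to C8. C8 is doubly bonded to C3, and C3 ends in a methyl group. The methyl member shows the whole event: `[H]/N=[CH:6]\[C:9](=C)/[C:8](C)=[CH:3]\C>>[H]/N=[CH:6]\[C@@H:3](C)[C:8](C)=[C:9]=C`. The imine carbon moves from one end of the three-carbon unit C9, C8, C3 to the other end. C9-C6 breaks and C6-C3 forms. In the drawing C8-C3 drops to a single bond, and the link between C8 and C9 rises to a double bond. With the methylene group still on C9, the product holds an allene, and C9 is its middle carbon. The reacting atoms C6, C9, C8 and C3 form a ring of four atoms at the transition state in every member.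

The members differ in one place only, the group on C8. That carbon takes part in neither the new bond nor the broken one. It is the carbon between C9 and C3, bonded to both. The methyl member starts from `[H]/N=[CH:6]\[C:9](=C)/[C:8](C)=[CH:3]\C`, the hydroxy member from `[H]/N=[CH:6]\[C:9](=C)/[C:8](O)=[CH:3]\C`, the amino member from `[H]/N=[CH:6]\[C:9](=C)/[C:8](N)=[CH:3]\C` and the hydrogen member from `[H]/N=[CH:6]\[C:9](=C)/[CH:8]=[CH:3]\C`. As drawn, they fall into two groups. The hydroxy and amino members put an atom with a lone pair directly on C8. The methyl and hydrogen members put carbon or hydrogen there.

A forecaster who saw only these drawings ranked the barriers beforehand. The forecaster reasoned that a shift of this kind would pass through a polarized saddle point. It reasoned that the imine nitrogen on the migrating carbon would pull electrons toward itself, and that the three-carbon unit would then bear some positive charge. A lone pair on the middle carbon of that unit was expected to feed electrons into it and to ease the crossing. The forecaster judged the amino group to be the strongest such helper and the hydroxy group a weaker one. The methyl group was expected to give only slight help, and hydrogen was expected to give none.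

Now to the energies, with the convention stated once: energies are given in electronic energy at ωB97M-V/def2-TZVP//B3LYP-D3(BJ)/def2-SVP in the gas phase, unless something else is named, and a barrier is counted from the minimum at the reactant end of the path. On the ranking, the blind forecast that the barriers would rise in the order the amino member, the hydroxy member, the methyl member and the hydrogen member holds: in rising order of the barrier in electronic energy above the minimum at the reactant end of the path at ωB97M-V/def2-TZVP//B3LYP-D3(BJ)/def2-SVP in the gas phase: the amino member, 82.7 kcal/mol; the hydroxy member, 86.1 kcal/mol; the methyl member, 91.4 kcal/mol; the hydrogen member, 94.2 kcal/mol. Across the four members the calculation leaves a range of 11.5 kcal/mol between the lowest and the highest value of the barrier in electronic energy above the minimum at the reactant end of the path at ωB97M-V/def2-TZVP//B3LYP-D3(BJ)/def2-SVP in the gas phase in the series.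

What does the four-membered ring look like at the top of the climb? The two bonds to the migrating carbon are the ones to inspect. In the optimised saddle point, C6-C3 at the transition state of the methyl member, 2.10 Å, and C9-C6, 2.09 Å, are about the same. With oxygen on C8, C6-C3 at the transition state of the hydroxy member, 2.07 Å, and C9-C6, 2.06 Å, are about the same. With nitrogen on C8, C6-C3 at the transition state of the amino member, 1.98 Å, and C9-C6, 1.99 Å, are about the same. With the plain chain, C6-C3 at the transition state of the hydrogen member, 2.13 Å, and C9-C6, 2.10 Å, are about the same.

Lengths are one view, bond orders are another, and here the bond orders are of Wiberg's kind, in the IAO basis, at B3LYP-D3(BJ)/def2-SVP. By that count, the transition state is central in all four members. In detail, on average the two forming and breaking bonds stand at 52% of their change in bond order at the transition state of the methyl member, and on average the two forming and breaking bonds stand at 53% of their change in bond order at the transition state of the amino member. As to which of the two bonds has the lead, C9-C6 is further along than C6-C3 at the transition state of the methyl member, and at the transition state of the hydroxy member, C6-C3 is less advanced than C9-C6. For the parent chain, C9-C6 is further along than C6-C3 at the transition state of the hydrogen member. How evenly the bonds change can be put on one scale for all four: in rising order of the synchronicity at the transition state: the hydrogen member, 0.60, and the methyl member, 0.65, about the same; the hydroxy member, 0.73; the amino member, 0.88.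

The products deserve a look as well. The calculation finds a reaction energy of 13.9 kcal/mol in electronic energy between the minima at the two ends of the path at ωB97M-V/def2-TZVP//B3LYP-D3(BJ)/def2-SVP in the gas phase for the methyl member. The allene with oxygen on C8 comes with a reaction energy of 16.0 kcal/mol in electronic energy between the minima at the two ends of the path at ωB97M-V/def2-TZVP//B3LYP-D3(BJ)/def2-SVP in the gas phase for the hydroxy member. Its nitrogen counterpart has a reaction energy of 15.4 kcal/mol in electronic energy between the minima at the two ends of the path at ωB97M-V/def2-TZVP//B3LYP-D3(BJ)/def2-SVP in the gas phase for the amino member. The chain with hydrogen on C8 shows a reaction energy of 14.7 kcal/mol in electronic energy between the minima at the two ends of the path at ωB97M-V/def2-TZVP//B3LYP-D3(BJ)/def2-SVP in the gas phase for the hydrogen member.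

Does the reaction energy go along with the barrier here?

Among the four members, in every pair that differs in both, the lower barrier in electronic energy above the minimum at the reactant end of the path at ωB97M-V/def2-TZVP//B3LYP-D3(BJ)/def2-SVP in the gas phase goes with the higher reaction energy between the minima at the two ends of the path; in three further pairs the barrier differs though the reaction energy does not.

And the length of the new bond at the transition state?

Among the four members, in every pair that differs in both, the lower barrier in electronic energy above the minimum at the reactant end of the path at ωB97M-V/def2-TZVP//B3LYP-D3(BJ)/def2-SVP in the gas phase goes with the shorter C6-C3 distance at the transition state; in two further pairs the barrier differs though that distance does not.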